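Question: for the step `O([C@H]1[C@H](Cc2ccccc2C1)OC(c1cc(O)c(c(c1)O)Br)=O)C(c1[c:9]c(c(Br)c(c1)O)OC[CH:4]=[CH2:7])=O>>c12c(Br)c(O)cc(C(=O)O[C@H]3[C@H](Cc4c(C3)cccc4)OC(=O)c3cc(O)c(c(O)c3)Br)[c:9]2[C@H:4]([CH2:7])CO1`, describe the transition state and give the barrier. How far apart do C4 and C9 stand at the transition state, and what does it cost to bring them there?

As drawn, the step is a five-membered ring closure by an aryl radical on an allyl group.

C9 is the aryl carbon that bears the open valence. One of its ring neighbours carries the ester group, and the other carries the allyloxy oxygen. The bromine atom stands on the ring carbon beside the one that holds this oxygen, and a hydroxy group stands beside the bromine. C4 is the inner carbon of the allyl group: it is bonded to the methylene next to the oxygen and doubly bonded to the terminal carbon C7.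

One bond forms, C4-C9, and none breaks. C7-C4 becomes a single bond, and in the product C7 is a radical methylene carbon outside the new ring.

What do the two bonds look like at the transition state? The computation gives C4-C9 measuring 2.38 Å at the saddle, beside C7-C4 measuring 1.34 Å in the transition structure. Against that stands a C7-C4 distance of 1.32 Å at the start of the path. On the other side of the reaction stand a C4-C9 distance of 1.53 Å at the path's end and a C7-C4 distance of 1.49 Å at the path's product end.

Energy comes next: how large is the barrier, and where does the step finish? Barriers start from the path's first minimum, as gas-phase electronic energy. The origin of both geometries and energies is OrbMol v2, a neural network potential. The closure has a 1.8 kcal/mol barrier. The step comes out with a reaction energy of -35.7 kcal/mol from one end of the path to the other. The barrier rests on one initial conformer. The potential approximates ωB97M-V in def2-TZVPD.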